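The forecaster saw the structures and the bonds that change. It saw no number from the calculation. I begin from the same drawing: `N([c:9]1ccc([cH:3][cH:1]1)C1=NC(=O)/C(=C/c2ccc(cc2)OC)S1)C(=O)CCc1ccccc1.F[C:5](F)F>>c1(ccc(/C=C2\SC(C3=CC=[C:9]([C@@H:1]([C:5](F)(F)F)[CH:3]3)NC(=O)CCc3ccccc3)=NC2=O)cc1)OC`. In kind, the step is an attack of a small carbon radical at a ring carbon of a six-membered aromatic ring.

I read the atoms. C5 is the carbon of the trifluoromethyl radical. C1 is a ring carbon with one hydrogen, and it sits between C3 and C9. C9 bears the amide nitrogen. C1-C5 forms. In the product C1 has four neighbours: C3, C9, C5 and a hydrogen. C3-C1 and C1-C9 each drop to a single bond in the drawn product.

Now the forecaster's reasoning, step by step. The forecaster reasoned that the radical was strongly electrophilic. It reasoned that the amide nitrogen donated into the ring and raised the electron density at C1. The forecaster thought this would suit the polar demand of the radical. It expected the barrier for this substrate to lie under that of simple benzene. The forecaster assumed that the large polarisable substrate would help through dispersion attraction at the approach. It expected a small positive barrier.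

The geometry came from the same line of thought. The forecaster reasoned that the strong new bond would outweigh the cost to the ring. It concluded that the step should release energy clearly. It inferred an early transition state from that. The forecaster expected C1-C5 to stay long there, well beyond its final length.

I turn to the energies. Numbers mean gas-phase electronic energy, measured from the isolated molecules. A neural network potential named OrbMol v2 supplied both geometries and energies.

Where do the two sides lie? I have a -23.1 kcal/mol reaction energy between the isolated, relaxed molecules of the two sides. And how high is the climb? The computation yields a barrier that comes to 2.3 kcal/mol. The blind forecast of 3.0 kcal/mol for the barrier lies 0.7 kcal/mol over the calculated value. The path began from a single initial conformer.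

I move on to the geometry, and to the ring bonds at C1. One of them shows C3-C1 at 1.38 Å at the path's start, C3-C1 at 1.41 Å in the transition state and C3-C1 at 1.50 Å at the product end. The other one shows C1-C9 of length 1.39 Å in the path's first minimum, C1-C9 at 1.42 Å in the transition state and C1-C9 at 1.50 Å at the path's end.

One bond remains, the one that forms. The optimised structures have C1-C5 of length 1.54 Å at the end of the path and C1-C5 at 2.20 Å at the transition state. The guess of 2.32 Å for C1-C5 is 0.12 Å longer than the calculated value. The potential stands in for ωB97M-V with def2-TZVPD. A shift fitted to DFT on steps of this kind raised the energy of the separated reactants by four tenths of a kcal/mol.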